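Let us begin at the reactant end of the path, with every bond still as drawn. What do you have in front of you? It is `C[C:9]1=C[C:2](C)=[C:3](C)[C:8]1=O`, a ring of five carbon atoms that carries a carbonyl group at C8 and three methyl groups, one each on C9, C2 and C3. Go round the ring with me. C8 is joined to C9 on one side and to C3 on the other. C3 holds a double bond to C2. The unlabelled ring carbon sits between C2 and C9 and holds a double bond to C9.

Now look at the product, `C[C:9]1=C[C:2]1(C)[C:3](C)=[C:8]=O`. What has happened to the ring? The bond C8-C9 breaks, so the ring of five atoms opens at the carbonyl carbon. The bond C9-C2 forms, so C9, C2 and the unlabelled carbon between them close a ring of three atoms. The bond C3-C2 drops to a single bond. The bond C8-C3 rises to a double bond, and C8 now stands in a chain of two double bonds that ends at the oxygen atom. The reacting atoms C9, C2, C3 and C8 form a ring of four atoms in the transition state.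

That leaves you with questions which the drawings cannot settle. How do the lengths of C9-C2 and C8-C9 stand in the middle of the path? Where does the transition state lie? How high is the barrier? What remains of the climb at the product end of the stretch?

Two conventions are needed for this walk. For the bonds, bond orders are Wiberg bond orders in the IAO basis. For the energies, energies are given in electronic energy at B3LYP-D3(BJ)/def2-SVP in the gas phase, unless something else is named, and a barrier is counted from the minimum at the reactant end of the path.

Step into the middle of the path and keep your eye on C9, which holds one bond on each side. The calculation gives that at 52% of the stretch of the path in which the bonds change the electronic energy at B3LYP-D3(BJ)/def2-SVP in the gas phase is 79.2 kcal/mol above the minimum at the reactant end of the path, with C9-C2 at 1.90 Å (bond order 0.38), C8-C9 at 2.00 Å (0.50).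

Where is each of the two bonds at the midpoint of its own change? The calculation gives that C8-C9 reaches half of its change at 53% of the stretch of the path in which the bonds change, and that C9-C2 reaches half of its change at 59% of that stretch.

Where is the top? According to the calculation, the transition state lies at 66% of that stretch, and judged by how far the bond changes have come, the transition state is late. How high is it? The calculation gives a barrier of 83.6 kcal/mol in electronic energy above the minimum at the reactant end of the path at B3LYP-D3(BJ)/def2-SVP in the gas phase. Beside it stands a second result on the same geometry, a barrier of 83.6 kcal/mol in electronic energy above the minimum at the reactant end of the path at ωB97M-V/def2-TZVP//B3LYP-D3(BJ)/def2-SVP in the gas phase.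

Does the path show a pause anywhere? In the calculation, the path runs in one stage.

Now walk on to the product end and look at the ring of three atoms and at the gap between C8 and C9. The calculation gives that at 99% of the stretch of the path in which the bonds change the electronic energy at B3LYP-D3(BJ)/def2-SVP in the gas phase is 69.5 kcal/mol above the minimum at the reactant end of the path, with C9-C2 at 1.60 Å (bond order 0.86), C8-C9 at 2.46 Å (0.04).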